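Look first at what sits on the reacting atoms, and take one member as your model: `F[C:7]([CH:3]=[CH2:2])=[CH2:9].C/[N:5]=[CH:8]/c1ccncc1>>C[N:5]1[CH2:9][C:7](F)=[CH:3][CH2:2][C@H:8]1c1ccncc1`. The diene is `[CH2:2]=[CH:3][C:7](=[CH2:9])F`. Its two ends are the methylene carbons C2 and C9, and its two inner carbons are C3 and C7. Fluorine sits on C7, right next to the end C9, while C3 bears a hydrogen. The partner is the imine `C/[N:5]=[CH:8]/c1ccncc1`. Its nitrogen N5 carries a methyl group, and its carbon C8 carries a hydrogen and a 4-pyridyl ring.

Which bonds change? Two bonds form, C2-C8 and C9-N5, and the reacting atoms make a ring of six. In the product C3-C7 rises to a double bond, and C2-C3, C7-C9 and C8-N5 each drop to a single bond. The fluorine ends up on a ring carbon of that double bond, and the methyl group ends up on the ring nitrogen. All four members make these same two bonds.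

So what varies? The group on C8, the very atom that takes up the new bond to C2. In the imine `CC/[CH:8]=[N:5]/C` that group is an open ethyl chain. In the imine `C/[N:5]=[CH:8]/C1CC1` it is a three-membered carbon ring, the cyclopropyl group. In the imine `C/[N:5]=[CH:8]/C1OCCO1` it is a five-membered ring, and the carbon bonded to C8 bears both of the ring's oxygens. You can sort the four as you read them: the 4-pyridyl and 1,3-dioxolan-2-yl groups hold atoms other than carbon and hydrogen, while the ethyl and cyclopropyl groups hold carbon and hydrogen alone. In the 4-pyridyl ring the nitrogen stands opposite the carbon bonded to C8.

What should the group change? The forecaster reasoned that a C8 poorer in electrons should ease the attack of C2. The forecaster reasoned that the 4-pyridyl ring would lower the acceptor orbital of the imine because its nitrogen would pull electrons out of the ring. The forecaster thought that the two oxygens of the 1,3-dioxolan-2-yl group would make C8 more electrophilic than an alkyl group would. Ethyl was thought to be a plain weak donor and the baseline case. The forecaster reasoned that the bent bonds of the cyclopropyl group would push electrons toward C8 and stabilise the imine. The barriers should then rise from the 4-pyridyl member through the 1,3-dioxolan-2-yl member and the ethyl member to the cyclopropyl member.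

Now you need energies. The setting, unless another is named: electronic energy, ωB97M-V/def2-TZVP//B3LYP-D3(BJ)/def2-SVP, the gas phase, with a barrier measured from the separated molecules.

How high are the climbs? The blind forecast that the barriers would rise in the order the 4-pyridyl member, the 1,3-dioxolan-2-yl member, the ethyl member and the cyclopropyl member does not hold: in rising order of the barrier in electronic energy above the separated molecules at ωB97M-V/def2-TZVP//B3LYP-D3(BJ)/def2-SVP in the gas phase: the 1,3-dioxolan-2-yl member, 23.1 kcal/mol; the 4-pyridyl member, 24.8 kcal/mol; the ethyl member, 26.9 kcal/mol, and the cyclopropyl member, 27.9 kcal/mol, about the same. Across the series the calculation spans a range of 4.8 kcal/mol between the lowest and the highest value of the barrier in electronic energy above the separated molecules at ωB97M-V/def2-TZVP//B3LYP-D3(BJ)/def2-SVP in the gas phase in the series. At the level that supplied the geometries, it gives a range of 6.3 kcal/mol between the lowest and the highest value of the barrier in electronic energy above the separated molecules at B3LYP-D3(BJ)/def2-SVP in the gas phase in the series.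

Which other quantity moves from member to member? Start with the reaction energy. In rising order of the reaction energy in electronic energy between the separate, relaxed molecules of the two sides at ωB97M-V/def2-TZVP//B3LYP-D3(BJ)/def2-SVP in the gas phase: the 1,3-dioxolan-2-yl member, -34.8 kcal/mol; the cyclopropyl member, -32.1 kcal/mol, and the 4-pyridyl member, -32.0 kcal/mol, and the ethyl member, -31.7 kcal/mol, about the same.

Next, look inside the transition state, and fix two words for that. By bond order is meant the Wiberg bond order in the IAO basis, by charge the IAO charge, at B3LYP-D3(BJ)/def2-SVP. The transition state is early in all four members.

How far has each new bond come? Take C2-C8 to begin with. In rising order of the share of its change in bond order that C2-C8 has made at the transition state: the 4-pyridyl member, 19%, and the cyclopropyl member, 24%, about the same; the ethyl member, 32%, and the 1,3-dioxolan-2-yl member, 35%, about the same. Does the share that C2-C8 has made go along with the barrier?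

Among the four members, in two of the three pairs that differ in both, the lower barrier in electronic energy above the separated molecules at ωB97M-V/def2-TZVP//B3LYP-D3(BJ)/def2-SVP in the gas phase goes with the larger share of its change in bond order that C2-C8 has made at the transition state, in the other one with the smaller: the two do not go one way together; in two further pairs the barrier differs though that share does not.

Now the other new bond, C9-N5. In rising order of the share of its change in bond order that C9-N5 has made at the transition state: the 1,3-dioxolan-2-yl member, 42%, and the ethyl member, 46%, about the same; the 4-pyridyl member, 55%, and the cyclopropyl member, 55%, about the same. Within the 4-pyridyl and cyclopropyl members you can set the two new bonds against each other. C9-N5 is further along than C2-C8 at the transition state of the 4-pyridyl member, and C9-N5 is further along than C2-C8 at the transition state of the cyclopropyl member.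

And where does the charge sit? Take N5 across the members. The calculation has N5 with a charge of -0.25 e at the transition state of the 1,3-dioxolan-2-yl member and N5 with a charge of -0.23 e at the transition state of the ethyl member. Beside these stand N5 with a charge of -0.18 e at the transition state of the 4-pyridyl member and N5 with a charge of -0.18 e at the transition state of the cyclopropyl member. Does the charge on N5 go along with the barrier?

Among the four members, in two of the three pairs that differ in both, the lower barrier in electronic energy above the separated molecules at ωB97M-V/def2-TZVP//B3LYP-D3(BJ)/def2-SVP in the gas phase goes with the more negative charge on N5 at the transition state, in the other one with the less negative: the two do not go one way together; in two further pairs the barrier differs though that charge does not.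

Now the charge on C2. In rising order of the charge on C2 at the transition state: the cyclopropyl member, -0.35 e; the 4-pyridyl member, -0.31 e, and the ethyl member, -0.31 e, and the 1,3-dioxolan-2-yl member, -0.30 e, about the same.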